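Bonds to make and break in `[CH:1]#[N+:6][CH2-:3].CC(C)C[C:7]#[CH:4]>>CC(C)C[C:7]1=[CH:4][CH2:3][N:6]=[CH:1]1`: C1-C7 and C3-C4 are the two new bonds, and no pair of atoms bonded on the left comes apart.

The step drawn here, read from left to right, is a 1,3-dipolar cycloaddition of a nitrile ylide to an alkyne.

On the left stand two molecules. The ylide `[CH:1]#[N+:6][CH2-:3]` is a three-atom chain: C1 bears one hydrogen and a triple bond to N6, N6 carries the formal plus charge, and C3, a methylene end, carries the formal minus charge. The alkyne `CC(C)C[C:7]#[CH:4]` is terminal: C4 bears one hydrogen, and C7 bears an isobutyl group. On the right stands one neutral molecule, `CC(C)C[C:7]1=[CH:4][CH2:3][N:6]=[CH:1]1`, with a five-membered ring of C1, C7, C4, C3 and N6. C7-C4, triple in the alkyne, is a double bond in the ring, and the nitrogen's triple bond to C1 is a double bond too.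

Both levels are run on one set of geometries, from B3LYP-D3(BJ)/def2-SVP; the energies are electronic, in the gas phase; by reaction energy is meant the difference between the separate, relaxed molecules of the two sides. At B3LYP-D3(BJ)/def2-SVP this step's reaction energy is -91.4 kcal/mol; at B3LYP-D3(BJ)/def2-TZVP it is -86.2 kcal/mol, a shift of +5.2 kcal/mol. Over 296 counted steps of this class, the same change of level shifts the reaction energy by +5.6 kcal/mol in the median, by +5.1 kcal/mol to +6.4 kcal/mol in eight of ten; among those counted, this step lies inside that span. Given a further step of the class, the reaction energy at B3LYP-D3(BJ)/def2-TZVP is estimated as the one at B3LYP-D3(BJ)/def2-SVP plus 5.6 kcal/mol, allowing 0.8 kcal/mol, as far as that span reaches from the median; that margin is on the change of level alone. For this step the rule yields -91.4 kcal/mol plus 5.6 kcal/mol, that is -85.8 kcal/mol, where B3LYP-D3(BJ)/def2-TZVP gives -86.2 kcal/mol, 0.4 kcal/mol away, inside the margin.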